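`COc1cccc(CC[S@@H+:9][SiH2-:8])c1>>COc1cccc(CC[S:9][SiH3:8])c1`

`c1ccc(CCC[S@H+:9][SiH2-:8])cc1>>c1ccc(CCC[S:9][SiH3:8])cc1`

As drawn, from left to right, either reaction is a shift of a hydrogen from sulfur to silicon in the Lewis adduct of a silylene with a single thiol molecule, the second half of the insertion into the S-H bond, computed in the gas phase.

Both reactions share one reacting core. Sulfur S9 is bonded to three atoms, H9, silicon Si8 and a methylene carbon of a chain, and it carries a formal positive charge. Si8 is bonded to S9 and to two further hydrogens, and it carries a formal negative charge. The same bonds change in the 3-methoxyphenyl member and in the benzyl member: Si8-H9 forms and S9-H9 breaks, and Si8-S9 is drawn as a single bond on both sides.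

Both reactants also hold a chain of two methylene carbons leading away from S9. The one group that differs stands on the second of these carbons. In the 3-methoxyphenyl member it is a benzene ring bearing a methoxy group meta to the chain; in the benzyl member it is a methylene carbon joined to an unsubstituted phenyl ring. This group sits on neither reacting atom and on neither atom's direct neighbour: two carbon atoms separate it from S9. Each product is a neutral sulfide in which S9 holds the chain and Si8, and Si8 holds three hydrogens, the former H9 among them.

The energies at both levels rest on the geometries optimised at B3LYP-D3(BJ)/def2-SVP; either member's barrier starts from the reactant at its lowest located minimum; the barriers are given in electronic energy, in the gas phase; which barrier is the lower is said only for gaps over 1.0 kcal/mol.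

The barriers at M06-2X/def2-TZVP are 19.5 kcal/mol for the 3-methoxyphenyl member and 18.1 kcal/mol for the benzyl member; the benzyl member's is the lower by 1.4 kcal/mol.

The 3-methoxyphenyl member comes to a barrier of 20.7 kcal/mol at ωB97M-V/def2-TZVP, the benzyl member to one of 19.4 kcal/mol; the benzyl member's is the lower by 1.3 kcal/mol.

The change from M06-2X/def2-TZVP to ωB97M-V/def2-TZVP moves the 3-methoxyphenyl member's barrier by +1.2 kcal/mol and the benzyl member's by +1.3 kcal/mol; the gap between the two, counted as the benzyl member's barrier less the 3-methoxyphenyl member's, changes from -1.4 kcal/mol to -1.3 kcal/mol, by 0.1 kcal/mol.

Over 123 counted pairs, made of 117 reactions of this class, a barrier's move has a median size of 1.1 kcal/mol, a gap's move one of 0.1 kcal/mol, and eight of ten gaps move by no more than 0.3 kcal/mol; 61 of the pairs have a gap that is called at M06-2X/def2-TZVP: at ωB97M-V/def2-TZVP the order is kept in 57 of these, turned round in none and too close to call in 4; the class's count takes in this pair too.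

Where a further pair of the class comes in, take the gap at M06-2X/def2-TZVP as the estimate of the gap at ωB97M-V/def2-TZVP, usually to within 0.3 kcal/mol; a single barrier is another matter: its median move, 1.1 kcal/mol, is at least twice the gap's, 0.1 kcal/mol; these numbers leave aside how near either level comes to the truth.

Worked on this pair: a move of 0.1 kcal/mol, within the allowance of 0.3 kcal/mol; the order of the two holds, with the benzyl member the lower at M06-2X/def2-TZVP as at ωB97M-V/def2-TZVP.

How often such an estimate holds was counted on some computed cases of the class; for further cases it may hold less often.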